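Which bonds have to be made and broken, by atom label, in `Brc1ccc([C:8]#[N+:6][S-:9])cc1.C[C:7]#[C:5]Br>>C[c:7]1[s:9][n:6][c:8](-c2ccc(Br)cc2)[c:5]1Br`? Two bonds form, C8-C5 and S9-C7, and none breaks outright. What else changes? C8-N6 and C5-C7 are each drawn as a triple bond on the left, and on the right each is a bond inside a ring.

Take the left-hand partner, `[S-:9][N+:6]#[C:8]c1ccc(Br)cc1`, on its own. C8 carries the bromophenyl ring and is triple-bonded to N6. N6 is singly bonded to S9, and the drawing puts a formal plus charge on N6 and a formal minus charge on S9. This partner offers two ends, C8 and S9, with N6 between them. What about the other partner? The alkyne `C[C:7]#[C:5]Br` has a methyl group on C7 and a bromine atom on C5, and the triple bond joins these two carbons. It offers two ends as well, C5 and C7.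

Which end meets which? The product tells you: `C[c:7]1[s:9][n:6][c:8](-c2ccc(Br)cc2)[c:5]1Br`. It is a five-membered ring holding one sulfur atom, one nitrogen atom and three carbon atoms. Read around that ring and you pass C7, S9, N6, C8 and C5, then come back to C7. So C8, the carbon with the bromophenyl ring, is bound to C5, the carbon with the bromine atom. S9 is bound to C7, the carbon with the methyl group. The sulfur-nitrogen bond stands on both sides of the arrow, and so do the methyl group and the bromophenyl ring. The formal charges are gone, because the product is drawn neutral. C8-C5 and S9-C7 form in the same step, and this one step leads from the two partners to the ring.

No structure was relaxed in a solvent: each number there rests on single points at the gas-phase geometries and is set against the gas phase; energies are electronic, at B3LYP-D3(BJ)/def2-SVP, the barrier counted from the complex of the two partners; 0.5 kcal/mol or less counts as about the same. The calculation assigns this step a barrier of 17.2 kcal/mol in the gas phase. In the conductor-like model acetonitrile raises the barrier by 1.1 kcal/mol and toluene raises it by 0.5 kcal/mol: the second counts as about the same as in the gas phase. In SMD acetonitrile raises the barrier by 1.0 kcal/mol and toluene raises it by 0.6 kcal/mol. For each solvent the two continuum models, the conductor-like one and SMD, give barriers within 0.5 kcal/mol of each other. Charges are IAO charges. As drawn, the labelled atoms are C8, N6 and S9 of the chain in `[S-:9][N+:6]#[C:8]c1ccc(Br)cc1` and C5 and C7 of the triple bond in `C[C:7]#[C:5]Br`; C8-C5 and S9-C7 form, and C8-N6 and C5-C7 pass from triple bonds to ring bonds. At the transition state the labelled atoms bear about as much charge, signs aside, as at the reactant end of the path. Of every 100 steps computed alike whose labelled atoms bear about as much charge, signs aside, at the transition state, acetonitrile in the conductor-like model lowers the barrier in 46, leaves it about the same in 36 and raises it in 18: this step is one of the 18 with the higher barrier; in SMD acetonitrile raises this step's barrier.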